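Start with the bonds that change in `c1ccc([B:1](c2ccccc2)[CH2:8][C:9]#[N:2])cc1>>c1ccc([B:1](c2ccccc2)[N:2]=[C:9]=[CH2:8])cc1`. B1-N2 forms. B1-C8 breaks. Reading the drawing from left to right, boron carries two phenyl groups on both sides, and the drawing leaves those groups untouched: the change is all in its third bond. On the left, that third bond goes to the methylene carbon C8, which carries the cyano group, with C9 triple-bonded to N2. On the right, boron is bonded to N2, and the chain runs N2, C9, C8 with two double bonds in a row. So C8-C9 rises to a double bond, and C9-N2 goes from triple to double. As drawn, from left to right, this step is a 1,3 shift of boron from carbon to nitrogen in alpha-boryl nitriles.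

As a chemist I want to know two things. How high is the barrier to taking boron from C8 to N2, and how much does that figure depend on the level of theory? The saddle point and the minima on both sides were optimised at B3LYP-D3(BJ)/def2-SVP, and every other level here is a single point on those structures.

For reading what comes next, unless something else is named, an energy here is an electronic energy at B3LYP-D3(BJ)/def2-SVP in the gas phase and a barrier is counted from the reactant at its lowest located minimum. The step starts out with a 29.0 kcal/mol barrier at B3LYP-D3(BJ)/def2-SVP in the gas phase, in electronic energy, above the reactant at its lowest located minimum. The other levels come one functional after another. The first single point gives a 30.9 kcal/mol barrier at B3LYP-D3(BJ)/def2-TZVP//B3LYP-D3(BJ)/def2-SVP in the gas phase, in electronic energy, above the reactant at its lowest located minimum. Next on my list is a 27.8 kcal/mol barrier at ωB97M-V/def2-TZVP//B3LYP-D3(BJ)/def2-SVP in the gas phase, in electronic energy, above the reactant at its lowest located minimum. That leaves a 28.3 kcal/mol barrier at ωB97X-D/def2-SVP//B3LYP-D3(BJ)/def2-SVP in the gas phase, in electronic energy, above the reactant at its lowest located minimum.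

Now the end of the path. How does the product `C=C=NB(c1ccccc1)c1ccccc1` stand against the reactant `N#CCB(c1ccccc1)c1ccccc1`? The starting figure is a reaction energy of -7.0 kcal/mol at B3LYP-D3(BJ)/def2-SVP in the gas phase, in electronic energy, between the reactant and the product, each at its lowest located minimum. Beside it stands a reaction energy of -4.4 kcal/mol at B3LYP-D3(BJ)/def2-TZVP//B3LYP-D3(BJ)/def2-SVP in the gas phase, in electronic energy, between the reactant and the product, each at its lowest located minimum. The next entry is a reaction energy of -0.1 kcal/mol at ωB97M-V/def2-TZVP//B3LYP-D3(BJ)/def2-SVP in the gas phase, in electronic energy, between the reactant and the product, each at its lowest located minimum. The remaining entry is a reaction energy of -3.5 kcal/mol at ωB97X-D/def2-SVP//B3LYP-D3(BJ)/def2-SVP in the gas phase, in electronic energy, between the reactant and the product, each at its lowest located minimum.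

Each barrier can now be set beside the one from the level that found the structures, with the levels in the same order. For the first single point, in electronic energy in the gas phase, the change from B3LYP-D3(BJ)/def2-SVP to B3LYP-D3(BJ)/def2-TZVP//B3LYP-D3(BJ)/def2-SVP raises the barrier, counted from the reactant at its lowest located minimum, by 1.9 kcal/mol. For the second, in electronic energy in the gas phase, the change from B3LYP-D3(BJ)/def2-SVP to ωB97M-V/def2-TZVP//B3LYP-D3(BJ)/def2-SVP lowers the barrier, counted from the reactant at its lowest located minimum, by 1.2 kcal/mol. And for the third, in electronic energy in the gas phase, the change from B3LYP-D3(BJ)/def2-SVP to ωB97X-D/def2-SVP//B3LYP-D3(BJ)/def2-SVP moves the barrier, counted from the reactant at its lowest located minimum, by 0.7 kcal/mol: the two values count as about the same.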